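`[CH:5]#[N+:6][CH2-:7].Fc1c(F)c(F)c([C:8]#[CH:2])c(F)c1F>>Fc1c(F)c(F)c([C:8]2=[CH:2][CH2:7][N:6]=[CH:5]2)c(F)c1F`

`c1ccc([C:5]#[N+:6][CH2-:7])cc1.Fc1c(F)c(F)c([C:8]#[CH:2])c(F)c1F>>Fc1c(F)c(F)c([C:8]2=[CH:2][CH2:7][N:6]=[C:5]2c2ccccc2)c(F)c1F`

Taken from left to right as drawn, each of the two reactions is a 1,3-dipolar cycloaddition of a nitrile ylide to an alkyne.

The hydrogen member and the phenyl member take the same alkyne on the left-hand side, with a pentafluorophenyl ring on C8 and a hydrogen on C2. Its partner in each case is a nitrile ylide, a chain of three atoms: C5, triple-bonded to N6, which carries a formal plus charge, and then C7, a methylene end with a formal minus charge. The right-hand side of each member is one neutral molecule with a five-membered ring that holds one nitrogen. Going round that ring from C8, the atoms are C2, C7, N6 and C5, and C5 closes back onto C8. Two bonds form: C5-C8 and C7-C2. C8-C2 is a triple bond on the left-hand side and a double bond on the right-hand side. The carbon-nitrogen triple bond of the ylide likewise appears as a double bond in the ring, and the two formal charges are gone. The one group that is changed stands on C5: the hydrogen member has a hydrogen there, the phenyl member a phenyl ring. C5 is itself an atom whose bonds change, and the group stays on it on each side: on the left-hand side at the end of the ylide chain, on the right-hand side on the ring carbon that is double-bonded to N6 and bonded to C8.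

Lower means further towards the negative; at 1.0 kcal/mol or less apart, two reaction energies are too close to call; the structures of reactants and products were optimised once, at B3LYP-D3(BJ)/def2-SVP, and their harmonic frequencies come from that level too; only the kind of energy changes; level and medium stay B3LYP-D3(BJ)/def2-SVP and the gas phase; for both members the reaction energy is taken between the separate, relaxed molecules of the two sides, right-hand side less left-hand side; in the free energies the temperature is 298.15 K and each molecule is an ideal gas at 1 atm; where two molecules become one, the free motion of two is traded for vibration in one, and the entropy so lost puts the reaction energy in free energy above the electronic one.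

In electronic energy the hydrogen member shows a reaction energy of -93.8 kcal/mol, the phenyl member one of -93.1 kcal/mol; with a difference of 0.7 kcal/mol no lower member is named.

The reaction energies in free energy are -75.1 kcal/mol (the hydrogen member) and -73.7 kcal/mol (the phenyl member): the hydrogen member is lower in reaction energy by 1.4 kcal/mol.

Subtracting the hydrogen member's reaction energy from the phenyl member's gives the energy of a formal exchange: the phenyl member's reaction forwards, the hydrogen member's backwards.

As the kind of energy changes, the hydrogen member's reaction energy shifts by +18.7 kcal/mol, the phenyl member's by +19.4 kcal/mol; the difference reads +0.7 kcal/mol in electronic energy and +1.4 kcal/mol in free energy and so changes by 0.7 kcal/mol.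

In this class, where 175 pairs of 187 reactions are counted, one reaction energy shifts by 19.3 kcal/mol and a pair's difference by 0.4 kcal/mol (median sizes); in eight pairs out of ten the difference changes by 0.8 kcal/mol at most; for the 99 pairs that can be ranked in electronic energy, the ranking in free energy is the same in 82, reversed in none and too close to call in 17; the pairs counted for the class include this pair.

Looking ahead to the next pair of this class, the difference in free energy can be put equal to the one in electronic energy, a rule that is off by 0.8 kcal/mol or less eight times out of ten; of the 99 ranked pairs the ranking survives in 82; a difference changes by 0.4 kcal/mol in the median, a reaction energy on its own shifts by 19.3 kcal/mol: at least twice as much; the counts compare one setting with the other and give no verdict on the harmonic treatment.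

For this pair the rule is off by 0.7 kcal/mol, a miss within the 0.8 kcal/mol that covers eight pairs in ten; and a ranking is possible in free energy (the hydrogen member lower) but not in electronic energy.

How often such an estimate holds was counted on some computed cases of the class; for further cases it may hold less often.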